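What sits on the reacting atoms in `CC(=O)[N-:9][N+:4](C)=[CH2:7].Fc1cccc([C:2]#[CH:5])c1>>CC(=O)[N:9]1[N:4](C)[CH2:7][CH:5]=[C:2]1c1cccc(F)c1`? On the left, an acetyl group stands on N9, which bears a formal negative charge. A methyl group stands on N4, which bears the formal positive charge, and C7 is a methylene end. The alkyne carries the fluorinated phenyl ring on C2 and a hydrogen on C5. The step drawn here, read from left to right, is a 1,3-dipolar cycloaddition of an azomethine imine to an alkyne. What must change? Two bonds must form, C7-C5 and N9-C2. C7-N4 drops to a single bond, and C5-C2 is drawn triple on the left and double on the right. The product `CC(=O)N1C(c2cccc(F)c2)=CCN1C` holds a five-membered ring.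

What could be foreseen from these drawings alone? The forecaster reasoned that the acetyl group would delocalize the negative charge of N9. It reasoned that the dipole would then be less nucleophilic. It expected dispersion between the arene and the dipole to trim the barrier. The forecaster judged the change of a triple bond and a polarized double bond into two sigma bonds and a conjugated alkene to be strongly exothermic. It expected the lost stabilisation of the dipole to temper that gain.

A barrier needs a convention before it means anything. Unless something else is named, barriers are counted from the separated molecules and given in electronic energy, in the gas phase, at ωB97M-V/def2-TZVP//B3LYP-D3(BJ)/def2-SVP. On that count, the calculation finds a 12.0 kcal/mol barrier in electronic energy above the separated molecules at ωB97M-V/def2-TZVP//B3LYP-D3(BJ)/def2-SVP in the gas phase. The blind forecast of 12.0 kcal/mol for the barrier in electronic energy above the separated molecules at ωB97M-V/def2-TZVP//B3LYP-D3(BJ)/def2-SVP in the gas phase was exactly right, which counts as a hit.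

But do two molecules really start from infinity? They may first settle into a complex, and that gives a second starting point. From there the step faces a 15.5 kcal/mol barrier in electronic energy above the complex of the two partners at ωB97M-V/def2-TZVP//B3LYP-D3(BJ)/def2-SVP in the gas phase. How far apart do the two zeros lie at the level of the geometries? Counted from the complex of the two partners the barrier in electronic energy at B3LYP-D3(BJ)/def2-SVP in the gas phase is 5.9 kcal/mol higher than counted from the separated molecules. One caution: in a basis of this size each partner borrows the other's basis functions once the two are close, which lowers the complex and the transition state by a few kcal/mol against the separated molecules (basis-set superposition).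

Does the number survive a change of method on fixed structures? One set of structures, the saddle point and the minima on both sides as optimised at B3LYP-D3(BJ)/def2-SVP, gives a barrier in electronic energy above the separated molecules in the gas phase of 5.6 kcal/mol at B3LYP-D3(BJ)/def2-SVP, 10.6 kcal/mol at M06-2X/6-311+G(d,p), 8.9 kcal/mol at ωB97X-D/def2-SVP and 12.0 kcal/mol at ωB97M-V/def2-TZVP. Shift by shift, with B3LYP-D3(BJ)/def2-SVP as the reference, M06-2X/6-311+G(d,p)//B3LYP-D3(BJ)/def2-SVP gives a barrier, counted from the separated molecules, that is 5.0 kcal/mol higher, in electronic energy in the gas phase. Next, with B3LYP-D3(BJ)/def2-SVP as the reference, ωB97X-D/def2-SVP//B3LYP-D3(BJ)/def2-SVP gives a barrier, counted from the separated molecules, that is 3.3 kcal/mol higher, in electronic energy in the gas phase.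

What does a surrounding continuum do to the count? Going from the gas phase to a conductor-like polarizable continuum model of acetonitrile at B3LYP-D3(BJ)/def2-SVP, in electronic energy, raises the barrier, counted from the separated molecules, by 1.9 kcal/mol, and going from the gas phase to the SMD (solvation model based on density) continuum model of acetonitrile at B3LYP-D3(BJ)/def2-SVP, in electronic energy, raises the barrier, counted from the separated molecules, by 1.4 kcal/mol. On the toluene side, going from the gas phase to a conductor-like polarizable continuum model of toluene at B3LYP-D3(BJ)/def2-SVP, in electronic energy, raises the barrier, counted from the separated molecules, by 1.1 kcal/mol, and going from the gas phase to the SMD (solvation model based on density) continuum model of toluene at B3LYP-D3(BJ)/def2-SVP, in electronic energy, moves the barrier, counted from the separated molecules, by 0.9 kcal/mol: the two values count as about the same.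

Where does the step lead? The path shows a reaction energy of -55.1 kcal/mol in electronic energy between the minima at the two ends of the path at ωB97M-V/def2-TZVP//B3LYP-D3(BJ)/def2-SVP in the gas phase. It also shows a reaction energy of -53.5 kcal/mol in electronic energy between the minima at the two ends of the path at B3LYP-D3(BJ)/def2-SVP in the gas phase. The step has a reaction energy of -62.2 kcal/mol in electronic energy between the separate, relaxed molecules of the two sides at ωB97M-V/def2-TZVP//B3LYP-D3(BJ)/def2-SVP in the gas phase. The blind forecast of -45.0 kcal/mol for the reaction energy in electronic energy between the separate, relaxed molecules of the two sides at ωB97M-V/def2-TZVP//B3LYP-D3(BJ)/def2-SVP in the gas phase was 17.2 kcal/mol too high.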